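`C[C:1](C)=[N+:4]=[N-:6].CCC/[CH:8]=[CH:3]\C`

How far does the barrier of this step depend on the level of theory?

The bonds change in a ring of five atoms at the saddle point, C1, N4, N6, C3 and C8, and the reaction is `C[C:1](C)=[N+:4]=[N-:6].CCC/[CH:8]=[CH:3]\C>>CCC[C@H:8]1[C:1](C)(C)[N:4]=[N:6][C@H:3]1C`. As drawn, from left to right, this step is a 1,3-dipolar cycloaddition of a diazo compound to an alkene.

Let us read the structures slowly. C1 carries two methyl groups and is joined to N4, and N4 is joined to the end nitrogen, N6. In the other partner, C8 and C3 share a double bond; C8 carries the propyl chain and C3 a methyl group. Two bonds form, C1-C8 and N6-C3, so a ring closes. C1-N4 drops to a single bond, and C8-C3 drops to a single bond.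

Now to your question. The saddle point and the minima on both sides were optimised at B3LYP-D3(BJ)/def2-SVP in the gas phase. Every other level here is a single point on those geometries. That leaves three things open. What does each other level do to the barrier of this one saddle point? How high is the barrier at each level? And what reaction energy stands beside it?

For the numbers that come, the level is B3LYP-D3(BJ)/def2-SVP in the gas phase, the energies are given in electronic energy and a barrier is counted from the separated molecules, unless something else is named.

Begin with the shifts, and take first the level that carries the basis set of the geometry's own level. Here, with B3LYP-D3(BJ)/def2-SVP as the reference, B3LYP/def2-SVP//B3LYP-D3(BJ)/def2-SVP gives a barrier, counted from the separated molecules, that is 9.0 kcal/mol higher, in electronic energy in the gas phase. The next two levels share one functional and differ in basis set. For the first of these, with B3LYP-D3(BJ)/def2-SVP as the reference, M06-2X/6-311+G(d,p)//B3LYP-D3(BJ)/def2-SVP gives a barrier, counted from the separated molecules, that is 2.1 kcal/mol higher, in electronic energy in the gas phase. For the second, with B3LYP-D3(BJ)/def2-SVP as the reference, M06-2X/def2-TZVP//B3LYP-D3(BJ)/def2-SVP gives a barrier, counted from the separated molecules, that is 4.8 kcal/mol higher, in electronic energy in the gas phase.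

Now the barriers themselves, in that order of levels, starting from the reference. The calculation gives an 11.4 kcal/mol barrier at B3LYP-D3(BJ)/def2-SVP in the gas phase, in electronic energy, above the separated molecules. The first single point yields a 20.4 kcal/mol barrier at B3LYP/def2-SVP//B3LYP-D3(BJ)/def2-SVP in the gas phase, in electronic energy, above the separated molecules. The second yields a 13.5 kcal/mol barrier at M06-2X/6-311+G(d,p)//B3LYP-D3(BJ)/def2-SVP in the gas phase, in electronic energy, above the separated molecules. The third yields a 16.2 kcal/mol barrier at M06-2X/def2-TZVP//B3LYP-D3(BJ)/def2-SVP in the gas phase, in electronic energy, above the separated molecules.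

Last, look at the two ends of the step, the separate starting molecules on one side and the ring product on the other. Starting again from the reference, we have a reaction energy of -34.6 kcal/mol at B3LYP-D3(BJ)/def2-SVP in the gas phase, in electronic energy, between the separate, relaxed molecules of the two sides. The first single point yields a reaction energy of -25.5 kcal/mol at B3LYP/def2-SVP//B3LYP-D3(BJ)/def2-SVP in the gas phase, in electronic energy, between the separate, relaxed molecules of the two sides. The second yields a reaction energy of -41.8 kcal/mol at M06-2X/6-311+G(d,p)//B3LYP-D3(BJ)/def2-SVP in the gas phase, in electronic energy, between the separate, relaxed molecules of the two sides. The third yields a reaction energy of -38.3 kcal/mol at M06-2X/def2-TZVP//B3LYP-D3(BJ)/def2-SVP in the gas phase, in electronic energy, between the separate, relaxed molecules of the two sides.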